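In `C1CC1[N+:7](=[CH2:4])[O-:1].C/[CH:6]=[N:9]/C>>C[C@@H:6]1[O:1][N:7](C2CC2)[CH2:4][N:9]1C` two bonds have to be made, C4-N9 and O1-C6, and none has to be broken outright. The step drawn here, read from left to right, is a 1,3-dipolar cycloaddition of a nitrone to an imine. C4-N7 drops to a single bond, and N9-C6 drops to a single bond. The nitrone `[CH2:4]=[N+:7]([O-:1])C1CC1` holds a chain of three atoms: the methylene end C4, which bears two hydrogens and is doubly bonded to N7; N7 itself, with a formal positive charge; and O1, singly bonded to N7, with a formal negative charge. Beyond these, N7 bears a cyclopropyl group, a ring of three carbons attached through one of them. The imine `C/[CH:6]=[N:9]/C` is neutral, and its double bond joins C6 and N9, drawn trans. C6 bears a methyl group and one hydrogen, and N9 bears a methyl group. The new bond C4-N9 joins the methylene end of the nitrone to the nitrogen of the imine, and the new bond O1-C6 joins the nitrone oxygen to the imine carbon. At the saddle point the reacting atoms C4, N7, O1, C6 and N9 form a ring of five atoms, and its shape is exo. The product `C[C@@H:6]1[O:1][N:7](C2CC2)[CH2:4][N:9]1C` holds a saturated ring of five atoms, closed by the two new bonds, and carries no formal charges. In it C4 is a methylene group between N7 and N9, N7 bears the cyclopropyl group, and C6, bonded to O1 and N9, is a stereocentre with the configuration drawn. Barriers from the separated molecules, in electronic energy, in the gas phase, on geometries optimised at B3LYP-D3(BJ)/def2-SVP. -8.0 kcal/mol: by so much this step's barrier moves from B3LYP/def2-SVP, 15.1 kcal/mol, to B3LYP-D3(BJ)/def2-SVP, 7.1 kcal/mol. Over 47 steps of the class, computed alike, that change has a median of -8.0 kcal/mol; its middle eight tenths run from -8.9 kcal/mol to -6.7 kcal/mol: this step lies inside that span. What to allow for on a next step of this class computed alike: 1.3 kcal/mol around the barrier at B3LYP/def2-SVP with the class's median added, as in eight of ten or more of these steps. For this step the sum is 7.1 kcal/mol and the barrier at B3LYP-D3(BJ)/def2-SVP 7.1 kcal/mol: 0.0 kcal/mol apart, within the allowance; taken as it is, the barrier at B3LYP/def2-SVP misses that at B3LYP-D3(BJ)/def2-SVP by 8.0 kcal/mol; this step is itself among the 47 steps counted.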